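In the sulfide `C[S:7]CC(C)=O`, S7 carries a methyl group and a methylene group, and that methylene is joined to the carbonyl carbon of a ketone. The ring of the chloride `[Cl:9][CH:4]1CCCC1` has five carbon atoms. One ring carbon, C4, bears Cl9 and one hydrogen, and its two ring neighbours are methylene groups. The step as drawn is `CC(=O)C[S:7]C.C1CC[CH:4]([Cl:9])C1>>CC(=O)C[S@@+:7](C)[CH:4]1CCCC1.[Cl-:9]`. The step drawn here, read from left to right, is a bimolecular alkylation of a sulfide by an alkyl halide to a sulfonium salt. S7-C4 forms and C4-Cl9 breaks in the same step. S7 ends with three carbon substituents and a positive formal charge, and Cl9 leaves as a chloride anion.

The forecaster reasoned that C4 could accommodate no additional bond. The forecaster concluded that bond making and bond breaking would run through a single transition state in one stage. The forecaster reasoned that the ketone one carbon away would make S7 a weaker nucleophile than a simple dialkyl sulfide. The forecaster argued that the secondary ring carbon C4 would be a demanding target. The forecaster reasoned that two neutral molecules giving a pair of ions would push the transition state toward the product side, and that this transition state would be late. The forecaster inferred that C4-Cl9 would therefore change ahead of S7-C4. The forecaster expected the weak nucleophile, the secondary ring carbon and the charge separation all to raise the barrier.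

The level is B3LYP-D3(BJ)/ma-def2-SVP (with p functions on hydrogen) in a conductor-like polarizable continuum model of acetonitrile and the energies are given in electronic energy, unless something else is named; a barrier is counted from the complex of the two partners; the geometries were optimised in that medium too. Bond orders are Wiberg bond orders in the IAO basis and charges are IAO charges.

Where does the transition state lie? The transition state comes at 47% of the stretch of the path in which the bonds change. At S7-C4 and C4-Cl9, at 47% of the stretch of the path in which the bonds change the electronic energy at B3LYP-D3(BJ)/ma-def2-SVP (with p functions on hydrogen) in a conductor-like polarizable continuum model of acetonitrile is 17.5 kcal/mol above the complex of the two partners, with S7-C4 at 2.69 Å (bond order 0.28), C4-Cl9 at 2.64 Å (0.29). How high is the barrier? The calculation gives a barrier in electronic energy above the complex of the two partners at ωB97M-V/def2-TZVP//B3LYP-D3(BJ)/ma-def2-SVP (with p functions on hydrogen) in a conductor-like polarizable continuum model of acetonitrile that comes to 26.1 kcal/mol. Beside it stands a barrier in electronic energy above the complex of the two partners at B3LYP-D3(BJ)/ma-def2-SVP (with p functions on hydrogen) in a conductor-like polarizable continuum model of acetonitrile that comes to 17.5 kcal/mol. The blind forecast of 29.0 kcal/mol for the barrier in electronic energy above the complex of the two partners at B3LYP-D3(BJ)/ma-def2-SVP (with p functions on hydrogen) in a conductor-like polarizable continuum model of acetonitrile came out 11.5 kcal/mol too high. On the position of the saddle point, the blind forecast that the transition state would be late does not hold: judged by how far the bond changes have come at the transition state, 49% on average (under 40% early, over 60% late), the transition state is central; the per cent of the stretch says where it lies on the way, which is another measure.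

Do S7-C4 and C4-Cl9 change together or one after the other? The blind forecast that C4-Cl9 would change before S7-C4 along the path holds: along the path C4-Cl9 changes before S7-C4. Bond by bond, C4-Cl9 is half changed at 34% of the stretch of the path in which the bonds change, and S7-C4 is half changed at 63% of that stretch. For the form of the path, the blind forecast that the path would run in one stage holds: the path runs in one stage.

Back at S7-C4 and C4-Cl9, at 98% of the stretch of the path in which the bonds change the electronic energy at B3LYP-D3(BJ)/ma-def2-SVP (with p functions on hydrogen) in a conductor-like polarizable continuum model of acetonitrile is 4.1 kcal/mol above the complex of the two partners, with S7-C4 at 2.04 Å (bond order 0.83), C4-Cl9 at 3.20 Å (0.02). The point at 98% of that stretch is not the path's end: its energy stands 8.3 kcal/mol above the minimum at the product end of the path. The step has a -4.2 kcal/mol reaction energy in electronic energy between the minima at the two ends of the path at B3LYP-D3(BJ)/ma-def2-SVP (with p functions on hydrogen) in a conductor-like polarizable continuum model of acetonitrile.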